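Question: trace the reaction `C[C:2]1=[C:7](c2ccc(F)cc2)[C@H:8]2CC[C@@H:9]1[C:4]2=[O:3]>>C[C:2]1=[CH:9]CC[CH:8]=[C:7]1c1ccc(F)cc1.[C-:4]#[O+:3]` along its path from the reactant end to the product end, and say where the transition state lies and how high it stands.

Answer: the path opens at the bridged ketone `C[C:2]1=[C:7](c2ccc(F)cc2)[C@H:8]2CC[C@@H:9]1[C:4]2=[O:3]`. A six-membered carbon ring is spanned by a one-carbon carbonyl bridge. C4 is the carbonyl carbon and carries O3. C4 is bonded to the two bridgeheads, C8 and C9, and each bridgehead carries one hydrogen. C8 is bonded to C7, C9 is bonded to C2, and C7-C2 is the double bond of the ring. C7 bears the fluorophenyl group and C2 bears the methyl group. Two methylene groups link C8 and C9 as the second bridge.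

On the right of the arrow stand `C[C:2]1=[CH:9]CC[CH:8]=[C:7]1c1ccc(F)cc1`, a six-membered ring with two double bonds, and `[C-:4]#[O+:3]`, carbon monoxide. As drawn, two bonds break, C8-C4 and C9-C4, and C4 leaves with O3. The drawing pays for this in the ring: C7-C2 drops to a single bond, C8-C7 rises to a double bond and C2-C9 rises to a double bond; outside the ring, C4-O3 rises to a triple bond. The methyl and fluorophenyl groups stay on C2 and C7.

As drawn, from left to right, this step is a cheletropic loss of carbon monoxide from a cyclic ketone to a diene.

Reading the path calls for two conventions. Unless the sentence names something else, read every energy as electronic energy at B3LYP-D3(BJ)/def2-SVP in the gas phase and every barrier as measured from the minimum at the reactant end of the path. Charges are IAO charges and bond orders are Wiberg bond orders in the IAO basis. The path runs in one stage.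

The atom to watch is C4, with its bonds C8-C4 and C9-C4. 27% of the way along the stretch of the path in which the bonds change, the electronic energy at B3LYP-D3(BJ)/def2-SVP in the gas phase lies 27.6 kcal/mol above the minimum at the reactant end of the path; C8-C4 measures 1.77 Å (bond order 0.73), C9-C4 measures 1.95 Å (0.63).

Where does the transition state lie? The transition state is reached at 49% of the stretch of the path in which the bonds change.

How high does it stand? The calculation finds a barrier of 36.2 kcal/mol at B3LYP-D3(BJ)/def2-SVP in the gas phase, in electronic energy, above the minimum at the reactant end of the path. Beside it stands a barrier of 39.3 kcal/mol at ωB97M-V/def2-TZVP//B3LYP-D3(BJ)/def2-SVP in the gas phase, in electronic energy, above the minimum at the reactant end of the path.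

How far have the two breaking bonds come at that point? Early or late is judged here by the bond orders: on average the two breaking bonds have come 57% of their way at the transition state (early under 40%, late over 60%), which makes it central; the place on the way, in per cent of the stretch, is a second measure.

On the product side of the barrier, C8-C4 and C9-C4 are still the bonds to look at. 76% of the way along the stretch of the path in which the bonds change, the electronic energy at B3LYP-D3(BJ)/def2-SVP in the gas phase lies 28.8 kcal/mol above the minimum at the reactant end of the path; C8-C4 measures 2.35 Å (bond order 0.15), C9-C4 measures 2.44 Å (0.12). The point at 76% of that stretch is not the path's end: its energy stands 19.1 kcal/mol above the minimum at the product end of the path. The step has a 9.7 kcal/mol reaction energy at B3LYP-D3(BJ)/def2-SVP in the gas phase, in electronic energy, between the minima at the two ends of the path.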